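I start with what sits on the reacting atoms. One molecule is `C[C:1](C)=[N+:6]=[N-:9]`. Its diazo group is a chain of three atoms: C1, N6 and N9. C1 carries two methyl groups and no hydrogen. N6 bears the formal positive charge, and N9 is the bare end with the formal negative charge. The other molecule is `c1ccc(C[C:8]#[CH:3])nc1`. C3 is the terminal carbon of the triple bond and carries one hydrogen. C8 is the internal carbon. It carries a methylene group, and that methylene joins a pyridine ring at the carbon next to the ring nitrogen. I call the methylene and the ring together the arm.

Two ends of one molecule meet two ends of the other. I see two ways to pair them.

One pairing is `C[C:1](C)=[N+:6]=[N-:9].c1ccc(C[C:8]#[CH:3])nc1>>C[C:1]1(C)[N:6]=[N:9][CH:3]=[C:8]1Cc1ccccn1`. Here C1-C8 forms and N9-C3 forms. This is the substituted carbon at carbon path. The other pairing is `C[C:1](C)=[N+:6]=[N-:9].c1ccc(C[C:8]#[CH:3])nc1>>C[C:1]1(C)[N:6]=[N:9][C:8](Cc2ccccn2)=[CH:3]1`. Here C1-C3 forms and N9-C8 forms. This is the substituted carbon at nitrogen path. Both products hold a ring of five atoms, built from C1, N6, N9 and the two alkyne carbons. In each, C1-N6 drops to a single bond and C3-C8 drops from a triple to a double bond. The two rings differ in where the arm stands: on the ring carbon next to C1, or on the ring carbon next to N9.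

Which pairing should come at the smaller cost? The forecaster reasoned that C1 would act as the nucleophilic end of the diazo group and N9 as the electrophilic end. It judged that C3 would be the exposed and electron-poor carbon of the triple bond, though "electron-poor" is probably mistaken, as the terminal carbon of an alkyl-substituted alkyne is usually the more electron-rich one. The forecaster expected that C1 would seek C3 and that N9 would seek C8. On the forecaster's premise, the reverse pairing should force the dipole to bond against its own polarisation. The two methyl groups on C1 should also repel the arm on C8 in that pairing. The slim N9 should reach C8 with that repulsion gone. The forecaster expected that the substituted carbon at nitrogen path would have the lower barrier.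

What follows is electronic energy at ωB97M-V/def2-TZVP on geometries from B3LYP-D3(BJ)/def2-SVP in the gas phase, with each barrier counted from the separated molecules, wherever nothing else is named. On the two barriers: the blind forecast that the substituted carbon at nitrogen path would have the lower barrier does not hold: the barrier in electronic energy above the separated molecules at ωB97M-V/def2-TZVP//B3LYP-D3(BJ)/def2-SVP in the gas phase on the substituted carbon at carbon path, 12.9 kcal/mol, and that on the substituted carbon at nitrogen path, 12.4 kcal/mol, are about the same.

I hold the two barriers side by side. As a gap, the barrier in electronic energy above the separated molecules at ωB97M-V/def2-TZVP//B3LYP-D3(BJ)/def2-SVP in the gas phase of the substituted carbon at nitrogen path and that of the substituted carbon at carbon path lie 0.5 kcal/mol apart, which counts as about the same. The substituted carbon at nitrogen path and the substituted carbon at carbon path lie too close to name a winner.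

Now I go inside the two transition states. Charges are IAO charges and bond orders are Wiberg bond orders in the IAO basis, at B3LYP-D3(BJ)/def2-SVP. In each path the reacting atoms form a ring of five atoms there. Where on the path do they stand? The transition state is early in both paths. I take the shared feature at once. The two paths are about the same in the mean share of their change in bond order that the two forming bonds have made, the charge on C1 and the charge on N9, all at the transition state.

Now I look for what differs. I ask about synchronicity. The synchronicity at the transition state of the substituted carbon at nitrogen path, 0.83, is smaller than that at the transition state of the substituted carbon at carbon path, 0.93.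

Next I read the two alkyne carbons. C3 is meeting N9 in one pairing and C1 in the other. On the substituted carbon at carbon path I find a charge of -0.26 e on C3 at the transition state of the substituted carbon at carbon path beside a charge of -0.08 e on C8. I read the same two atoms on the other path and find a charge of -0.27 e on C3 at the transition state of the substituted carbon at nitrogen path beside a charge of -0.06 e on C8.

Then I go to the ends of the paths, the two products. The reaction energy in electronic energy between the separate, relaxed molecules of the two sides at ωB97M-V/def2-TZVP//B3LYP-D3(BJ)/def2-SVP in the gas phase on the substituted carbon at carbon path, -60.5 kcal/mol, and that on the substituted carbon at nitrogen path, -60.6 kcal/mol, are about the same.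

One pair of barriers remains. The barrier in electronic energy above the separated molecules at B3LYP-D3(BJ)/def2-SVP in the gas phase on the substituted carbon at carbon path, 9.5 kcal/mol, and that on the substituted carbon at nitrogen path, 9.6 kcal/mol, are about the same.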